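What is the barrier of `CC(=O)/[CH:9]=[N+:5](/C)[O-:7].C1CC1[CH:1]=[CH2:2]>>CC(=O)[C@H:9]1[N:5](C)[O:7][C@@H:1](C2CC2)[CH2:2]1`, when one saddle point comes with several numbers?

Let us start with the bonds. C9-C2 and O7-C1 have to form, and no bond is drawn as breaking. C9-N5 drops to a single bond, and C2-C1 drops to a single bond. On the left of the arrow, C9 carries a carbonyl group with a methyl group on it, and N5 carries a methyl group and O7, with a positive formal charge on N5 and a negative one on O7. In the other molecule, C1 carries the cyclopropyl group and C2 is the methylene end. In the product, C9, N5, O7, C1 and C2 make a five-membered ring, N5 and O7 have no formal charge, the carbonyl group stays on C9 and the cyclopropyl group stays on C1.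

As drawn, from left to right, this step is a 1,3-dipolar cycloaddition of a nitrone to an alkene.

The transition state we are talking about is exo with respect to the cyclopropyl group, and s-trans at the carbonyl group on C9.

So what is open? How high does that saddle point stand above the two molecules we began with? How does the number move as we go from one kind of energy to the next? And where does the step end?

Let us fix the convention: energies are given in electronic energy at ωB97M-V/def2-TZVP//B3LYP-D3(BJ)/def2-SVP in the gas phase and a barrier is counted from the separated molecules, unless something else is named. The calculation gives an 11.7 kcal/mol barrier in electronic energy above the separated molecules at ωB97M-V/def2-TZVP//B3LYP-D3(BJ)/def2-SVP in the gas phase.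

That is our starting number, and each kind of energy after it brings in a term of its own. Zero-point energy comes first, and the step then has a 12.9 kcal/mol barrier in electronic energy with zero-point energy above the separated molecules at ωB97M-V/def2-TZVP//B3LYP-D3(BJ)/def2-SVP in the gas phase. Going from electronic energy to electronic energy with zero-point energy at B3LYP-D3(BJ)/def2-SVP in the gas phase raises the barrier, counted from the separated molecules, by 1.2 kcal/mol.

Enthalpy is next, with a 12.3 kcal/mol barrier in enthalpy above the separated molecules at ωB97M-V/def2-TZVP//B3LYP-D3(BJ)/def2-SVP in the gas phase. Going from electronic energy to enthalpy at B3LYP-D3(BJ)/def2-SVP in the gas phase moves the barrier, counted from the separated molecules, by 0.6 kcal/mol: the two values count as about the same.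

The free energy of activation is the free energy of the transition state minus that of the reactants in their standard state, the quantity that enters the rate constant of transition-state theory. The harmonic treatment comes first here, with a 25.9 kcal/mol barrier in free energy (harmonic, 1 atm) above the separated molecules at ωB97M-V/def2-TZVP//B3LYP-D3(BJ)/def2-SVP in the gas phase. Going from electronic energy to free energy (harmonic, 1 atm) at B3LYP-D3(BJ)/def2-SVP in the gas phase raises the barrier, counted from the separated molecules, by 14.2 kcal/mol.

The treatment of the low modes is the next choice, and it brings a 26.5 kcal/mol barrier in free energy (low modes after Grimme, 1 atm) above the separated molecules at ωB97M-V/def2-TZVP//B3LYP-D3(BJ)/def2-SVP in the gas phase. Going from electronic energy to free energy (low modes after Grimme, 1 atm) at B3LYP-D3(BJ)/def2-SVP in the gas phase raises the barrier, counted from the separated molecules, by 14.8 kcal/mol.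

The standard state is the last choice, and it brings two values of its own: a 24.1 kcal/mol barrier in free energy (harmonic, 1 M) above the separated molecules at ωB97M-V/def2-TZVP//B3LYP-D3(BJ)/def2-SVP in the gas phase and a 24.7 kcal/mol barrier in free energy (low modes after Grimme, 1 M) above the separated molecules at ωB97M-V/def2-TZVP//B3LYP-D3(BJ)/def2-SVP in the gas phase.

Now to where the step leads. The ring closure has a -22.0 kcal/mol reaction energy in electronic energy between the minima at the two ends of the path at B3LYP-D3(BJ)/def2-SVP in the gas phase. The same ring closure has a -29.7 kcal/mol reaction energy in electronic energy between the minima at the two ends of the path at ωB97M-V/def2-TZVP//B3LYP-D3(BJ)/def2-SVP in the gas phase.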